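Student: How high is the barrier of this sulfoxide step, and how long are the two changing bonds at its transition state?

Tutor: Let us begin with what the forecaster could see, and what not. It could see the structures, the bonds that change, the level and the medium, and it could see no number of the calculation. The step in front of it is this: `S=c1oc(-c2ccc(Cl)cc2)cc([S@@:9]([CH2:8][CH:1]=[CH2:3])=[O:7])c1Cl>>c1(ccc(-c2cc(c(c(o2)=S)Cl)[S:9][O:7][CH2:3][CH:1]=[CH2:8])cc1)Cl`.

The reaction is a [2,3]-sigmatropic shift of an allyl sulfoxide.

Read the drawing slowly. The ring has six members, one of them an oxygen, and it carries a chlorine, a chlorophenyl group and a sulfur doubly bonded to a ring carbon. In the reactant, S9 is bonded to O7, to C8 of the allyl chain and to a ring carbon. That ring carbon stands next to the one with the chlorine. The allyl chain runs from C8 through C1 to C3, with its double bond between C1 and C3. In the product, S9 is bonded to O7, O7 is bonded to C3, and the double bond lies between C1 and C8. So C3-O7 forms and C8-S9 breaks in the same step. S9-O7 drops to a single bond, C1-C8 becomes a double bond and C3-C1 turns into a single bond.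

Now the forecaster's reasoning. The forecaster reasoned that the carbon-sulfur bond was weak and that the sulfoxide oxygen was strongly polarised. It expected an easy shift on those two counts. The forecaster judged simple phenyl allyl sulfoxides to be the yardstick for the barrier. The forecaster thought the ring here very electron-poor. It reasoned that this ring should stabilise the electron density developing on sulfur. The forecaster concluded that the barrier should lie slightly below that of the phenyl compound. The forecaster reasoned that bonds to sulfur were long and soft, and it expected C8-S9 to be clearly stretched at the transition state. It expected C3-O7 to stay long there too, as a partial bond.

Now the calculation.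

Coordinates and energies were produced by OrbMol v2, which is a neural network potential.

The zero is the reactant-side minimum, in gas-phase electronic energy, except where stated.

Between the two sides of the step stands a -2.7 kcal/mol reaction energy from start to end of the path. The height of the step comes out as a 22.5 kcal/mol barrier, and the blind guess of 18.5 kcal/mol for the barrier turned out 4.0 kcal/mol too low. The path was followed from a single starting conformer.

Next comes the look of the saddle point. GFN2-xTB supplied the Wiberg bond orders. The forming and breaking bonds show C3-O7 with a bond order of 0.31 at the saddle point and C8-S9 with a bond order of 0.36. Beside them the calculation returns S9-O7 with a bond order of 1.62, C1-C8 with a bond order of 1.48 and C3-C1 with a bond order of 1.47.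

Now the lengths. A reference for the new bond is C3-O7 at 1.45 Å at the path's end. The optimised structure has C3-O7 at 2.04 Å at the saddle. The guess of 2.05 Å for C3-O7 came out 0.01 Å too long. For the bond that breaks, the reference is C8-S9 at 1.84 Å at the reactant end of the path. The computed geometry has C8-S9 at 2.41 Å in the transition structure. The forecast of 2.35 Å for C8-S9 came out 0.06 Å too short. The potential imitates ωB97M-V/def2-TZVPD. The energy of the saddle point was lowered by three tenths of a kcal/mol, to agree with DFT on like steps. The sign of the gas-phase reaction energy is no guide to solution, where an allylic sulfoxide is as a rule favoured over its sulfenate, though less so with an electron-poor ring on sulfur.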